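In `c1ccc([CH:5]=[N+:4]=[N-:7])cc1.c1coc(C[C:2]#[CH:9])n1>>c1ccc([C@H:5]2[N:4]=[N:7][CH:9]=[C:2]2Cc2ncco2)cc1` two bonds have to be made, C5-C2 and N7-C9, and the drawing has no bond broken outright. C5 is the carbon that carries the phenyl ring and one hydrogen. Next to it stands N4 with the plus charge, and N7 at the end carries the minus charge. C2 and C9 are the two ends of the triple bond: C9 holds the terminal hydrogen, and C2 holds the methylene group leading to the ring with oxygen and nitrogen. C5-N4 drops to a single bond, and C2-C9 ends up as a double bond. The ring drawn in the product has five members: C5, N4, N7, C9 and C2.

As drawn, from left to right, this step is a 1,3-dipolar cycloaddition of a diazo compound to an alkyne.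

The saddle point and the minima on both sides were optimised at B3LYP-D3(BJ)/def2-SVP, and every other level here is a single point on those structures. How high is the climb from the two separate molecules at the level that found the geometry? What do the other levels give for this one saddle point? And how far apart do the numbers land?

Energies are given in electronic energy at B3LYP-D3(BJ)/def2-SVP in the gas phase and a barrier is counted from the separated molecules, unless something else is named. The calculation arrives at a barrier that comes to 8.6 kcal/mol above the separated molecules, in electronic energy at B3LYP-D3(BJ)/def2-SVP in the gas phase. The level with the dispersion term removed gives a barrier that comes to 18.1 kcal/mol above the separated molecules, in electronic energy at B3LYP/def2-SVP//B3LYP-D3(BJ)/def2-SVP in the gas phase. The next two levels share a functional and differ in basis set. One of them gives a barrier that comes to 11.3 kcal/mol above the separated molecules, in electronic energy at M06-2X/6-31G(d)//B3LYP-D3(BJ)/def2-SVP in the gas phase. The other gives a barrier that comes to 13.0 kcal/mol above the separated molecules, in electronic energy at M06-2X/6-311+G(d,p)//B3LYP-D3(BJ)/def2-SVP in the gas phase. Then come two further functionals, each with a basis set of its own. One gives a barrier that comes to 11.2 kcal/mol above the separated molecules, in electronic energy at PBE0-D3(BJ)/def2-TZVP//B3LYP-D3(BJ)/def2-SVP in the gas phase. The last gives a barrier that comes to 13.1 kcal/mol above the separated molecules, in electronic energy at ωB97X-D/6-311+G(d,p)//B3LYP-D3(BJ)/def2-SVP in the gas phase.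

Now the product side, taken in the same order. What does the whole step release, from the two starting molecules to the finished ring? The level that found the geometry gives a reaction energy of -53.4 kcal/mol between the separate, relaxed molecules of the two sides, in electronic energy at B3LYP-D3(BJ)/def2-SVP in the gas phase. With the dispersion term removed, the figure is a reaction energy of -44.5 kcal/mol between the separate, relaxed molecules of the two sides, in electronic energy at B3LYP/def2-SVP//B3LYP-D3(BJ)/def2-SVP in the gas phase. The pair sharing a functional gives a reaction energy of -58.6 kcal/mol between the separate, relaxed molecules of the two sides, in electronic energy at M06-2X/6-31G(d)//B3LYP-D3(BJ)/def2-SVP in the gas phase and a reaction energy of -53.2 kcal/mol between the separate, relaxed molecules of the two sides, in electronic energy at M06-2X/6-311+G(d,p)//B3LYP-D3(BJ)/def2-SVP in the gas phase. The remaining two levels give a reaction energy of -57.6 kcal/mol between the separate, relaxed molecules of the two sides, in electronic energy at PBE0-D3(BJ)/def2-TZVP//B3LYP-D3(BJ)/def2-SVP in the gas phase and a reaction energy of -57.0 kcal/mol between the separate, relaxed molecules of the two sides, in electronic energy at ωB97X-D/6-311+G(d,p)//B3LYP-D3(BJ)/def2-SVP in the gas phase.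

Back to the barrier, and to the gaps between the levels, again in the same order. For the dispersion term, at B3LYP-D3(BJ)/def2-SVP, in electronic energy, the D3(BJ) dispersion term lowers the barrier, counted from the separated molecules, by 9.5 kcal/mol. For the shared functional with its one basis set, from B3LYP-D3(BJ)/def2-SVP to M06-2X/6-31G(d)//B3LYP-D3(BJ)/def2-SVP the barrier, counted from the separated molecules, rises by 2.7 kcal/mol; both barriers are in electronic energy in the gas phase. With its other basis set, from B3LYP-D3(BJ)/def2-SVP to M06-2X/6-311+G(d,p)//B3LYP-D3(BJ)/def2-SVP the barrier, counted from the separated molecules, rises by 4.4 kcal/mol; both barriers are in electronic energy in the gas phase. For the third functional, from B3LYP-D3(BJ)/def2-SVP to PBE0-D3(BJ)/def2-TZVP//B3LYP-D3(BJ)/def2-SVP the barrier, counted from the separated molecules, rises by 2.6 kcal/mol; both barriers are in electronic energy in the gas phase. And for the last level, from B3LYP-D3(BJ)/def2-SVP to ωB97X-D/6-311+G(d,p)//B3LYP-D3(BJ)/def2-SVP the barrier, counted from the separated molecules, rises by 4.5 kcal/mol; both barriers are in electronic energy in the gas phase.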